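`[Pd+:2](<-[P:4](c1ccccc1)(c1ccccc1)c1ccccc1)([c:1]1cc(CN2/C(=N\C#N)SCC2)cnc1F)<-[OH:3][B-:5]1(OCCO1)[c:6]1ccc(cc1)F`

Dear colleague, here is the coupling step you asked about. Next to the metal Pd2 sit a fluoropyridine ring, held through C1, and the oxygen O3, which also belongs to the boron B5. The pyridine has its fluorine on the carbon beside C1, between that carbon and the ring nitrogen. Further round the ring, a methylene arm leads to the nitrogen of a thiazolidine, whose ring carbon between sulfur and nitrogen bears a cyanoimine. Here is the step: `[Pd+:2](<-[P:4](c1ccccc1)(c1ccccc1)c1ccccc1)([c:1]1cc(CN2/C(=N\C#N)SCC2)cnc1F)<-[OH:3][B-:5]1(OCCO1)[c:6]1ccc(cc1)F>>[Pd:2]([c:1]1cc(cnc1F)CN1/C(SCC1)=N\C#N)(<-[OH:3][B:5]1OCCO1)([c:6]1ccc(F)cc1)<-[P:4](c1ccccc1)(c1ccccc1)c1ccccc1`. The source of both geometries and energies is OrbMol v2 (a neural network potential). Pd2 carries triphenylphosphine through P4. B5 holds O3, the oxygens of an ethylene glycol ring, and a fluorophenyl ring through C6, and that fluorophenyl ring is the group that travels. What happens here is the transmetalation of an aryl boronate to palladium. In the starting drawing the plus charge is on Pd2 and the minus charge on B5, while the end drawing carries neither, and O3 stays on both atoms there.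

Where does C6 sit before it travels? The drawing leaves it out, but C6 bridges B5 and Pd2 from the start. Which groups face each other on the metal? Around Pd2, C6 faces P4 and O3 faces C1 at the top. How far has the transfer run at the top? At the top Pd2-C6 reads 2.13 Å; it is 2.33 Å at the outset and 2.03 Å at the finish, and C6-B5 runs from 1.64 Å at the outset to 1.97 Å at the top. The potential was fitted to ωB97M-V with def2-TZVPD. What happens to the oxygens around boron as the aryl group leaves? At the outset the total of the angles between the oxygens at B5 is 324°, at the top 341°, at the finish 360°. How does the phosphine sit on the metal during the move? Pd2-P4 is 2.26 Å at the outset, 2.31 Å at the top and 2.38 Å at the finish. What about the pyridine carbon and the oxygen on palladium? Pd2-C1 is 1.97 Å at the top, against 1.98 Å at the outset and 1.97 Å at the finish, and Pd2-O3 runs from 2.12 Å at the outset to 2.17 Å at the top. How do the aryl groups on the metal sit relative to each other? The angle C1-Pd2-C6 is 103° at the outset, 90° at the top and 84° at the finish. Taken as a whole, the bond Pd2-C6 is completed, and C6-B5 is lost.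

What does the step cost? Counting starts at the starting form, with gas-phase electronic energy, unless noted. The step asks a climb of 10.1 kcal/mol in electronic energy to the saddle point, alongside a free energy barrier of 9.1 kcal/mol at 298 K (Grimme's treatment of low modes). One starting conformer underlies the barrier. The second minimum sits 3.9 kcal/mol below the first in electronic energy, and from there this step has a barrier of 14.0 kcal/mol in electronic energy for the way back. In free energy at 298 K, end minus start is -4.6 kcal/mol. Just this step of the cycle was computed.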